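A: When someone tells me "the barrier" of a step, which number am I hearing?

B: One saddle point can be quoted with several correct numbers. Take one step and start from the drawing: `F[C:3]F.FC(F)[C:8]1=[CH:2]CCCC1>>FC(F)[C@:8]12CCCC[C@H:2]1[C:3]2(F)F`. C3 carries two fluorine atoms and nothing else. C8 carries the difluoromethyl group, and its neighbour C2 carries a single hydrogen. C8 and C2 are joined by the double bond of the ring. In the product, C3-C8 and C3-C2 are new bonds, and C8-C2 drops to a single bond. The drawn alkene has a six-membered ring, and the product has a three-membered ring fused onto it.

The step drawn here, read from left to right, is an addition of a singlet carbene to an alkene (cyclopropanation).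

How high does the saddle point stand above the separated molecules? Does that height keep its value from one kind of energy to the next, and from one level of theory to the next? What does a change of medium do to it?

To begin, we need a convention: unless the sentence names something else, read every energy as electronic energy at ωB97M-V/def2-TZVP on geometries from B3LYP-D3(BJ)/def2-SVP in the gas phase and every barrier as measured from the separated molecules. The calculation finds a barrier that comes to 11.5 kcal/mol in electronic energy above the separated molecules at ωB97M-V/def2-TZVP//B3LYP-D3(BJ)/def2-SVP in the gas phase.

Now walk through the kinds of energy. Zero-point energy comes first, and with it the step has a barrier that comes to 12.7 kcal/mol in electronic energy with zero-point energy above the separated molecules at ωB97M-V/def2-TZVP//B3LYP-D3(BJ)/def2-SVP in the gas phase. The next stop is a barrier that comes to 12.1 kcal/mol in enthalpy above the separated molecules at ωB97M-V/def2-TZVP//B3LYP-D3(BJ)/def2-SVP in the gas phase. Then the step shows a barrier that comes to 24.7 kcal/mol in free energy (harmonic, 1 atm) above the separated molecules at ωB97M-V/def2-TZVP//B3LYP-D3(BJ)/def2-SVP in the gas phase. A different treatment of the low modes brings a barrier that comes to 25.0 kcal/mol in free energy (low modes after Grimme, 1 atm) above the separated molecules at ωB97M-V/def2-TZVP//B3LYP-D3(BJ)/def2-SVP in the gas phase.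

A standard state fixes the concentration at which every dissolved species is taken to stand, and a free energy is quoted for that reference. Moving to such a reference, the step has a barrier that comes to 22.8 kcal/mol in free energy (harmonic, 1 M) above the separated molecules at ωB97M-V/def2-TZVP//B3LYP-D3(BJ)/def2-SVP in the gas phase. With the low modes treated as before, the final free energy is a barrier that comes to 23.1 kcal/mol in free energy (low modes after Grimme, 1 M) above the separated molecules at ωB97M-V/def2-TZVP//B3LYP-D3(BJ)/def2-SVP in the gas phase.

Now keep the structures and change the level of theory: on the geometries optimised at B3LYP-D3(BJ)/def2-SVP, the saddle point's and those of the minima on both sides, the barrier in electronic energy above the separated molecules in the gas phase comes to 2.7 kcal/mol at B3LYP-D3(BJ)/def2-SVP, 7.0 kcal/mol at B3LYP/6-31G(d), 4.7 kcal/mol at M06-2X/6-31G(d), 9.5 kcal/mol at ωB97X-D/6-311+G(d,p) and 11.5 kcal/mol at ωB97M-V/def2-TZVP. Measured against the level of the geometries, in electronic energy in the gas phase, the change from B3LYP-D3(BJ)/def2-SVP to B3LYP/6-31G(d)//B3LYP-D3(BJ)/def2-SVP raises the barrier, counted from the separated molecules, by 4.3 kcal/mol. Next, in electronic energy in the gas phase, the change from B3LYP-D3(BJ)/def2-SVP to M06-2X/6-31G(d)//B3LYP-D3(BJ)/def2-SVP raises the barrier, counted from the separated molecules, by 2.0 kcal/mol. Then, in electronic energy in the gas phase, the change from B3LYP-D3(BJ)/def2-SVP to ωB97X-D/6-311+G(d,p)//B3LYP-D3(BJ)/def2-SVP raises the barrier, counted from the separated molecules, by 6.8 kcal/mol.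

The medium comes last, through continuum models. With the first of them, at B3LYP-D3(BJ)/def2-SVP, in electronic energy, a conductor-like polarizable continuum model of toluene in place of the gas phase moves the barrier, counted from the separated molecules, by 0.6 kcal/mol: the two values count as about the same. With the second, at B3LYP-D3(BJ)/def2-SVP, in electronic energy, the SMD (solvation model based on density) continuum model of toluene in place of the gas phase lowers the barrier, counted from the separated molecules, by 1.2 kcal/mol. With the third, at B3LYP-D3(BJ)/def2-SVP, in electronic energy, a conductor-like polarizable continuum model of acetonitrile in place of the gas phase moves the barrier, counted from the separated molecules, by 1.0 kcal/mol: the two values count as about the same.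

That leaves where the step leads. The step has a reaction energy of -47.1 kcal/mol in electronic energy between the minima at the two ends of the path at B3LYP-D3(BJ)/def2-SVP in the gas phase. It also has a reaction energy of -43.0 kcal/mol in electronic energy between the minima at the two ends of the path at ωB97M-V/def2-TZVP//B3LYP-D3(BJ)/def2-SVP in the gas phase.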